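The forecaster's first thought went to the two structures. The step is drawn as `CC(C)[C:7]#[C:5][C:2]1([O:3][S:4]C)CCC1>>CC(C)[C:7]([S@:4](C)=[O:3])=[C:5]=[C:2]1CCC1`. The step drawn here, read from left to right, is a [2,3]-sigmatropic rearrangement of a propargylic sulfenate to an allenyl sulfoxide.

What stands in the drawing? C2 belongs to a four-membered ring and carries both O3 and the alkyne. O3 is bonded to S4, and S4 carries a methyl group. C7, at the remote end of the alkyne, carries an isopropyl group. C7-S4 forms and C2-O3 breaks, while O3 stays on S4. In the product, C5 is the central carbon of an allene, between C2 and C7.

How easy should the step be? The forecaster reasoned that the sulfur-oxygen bond was already in place and that only one bond would be traded for another. It reasoned that the product would gain the strong double-bond character of a sulfoxide and would lie clearly lower in energy. The loosening of the carbon-oxygen bond should find help at a tertiary propargylic carbon beside the triple bond. The forecaster concluded that the step would be easy and put a figure on its barrier.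

Where should the two changing bonds stand at the saddle point? The forecaster pictured sulfur as large and soft. It reasoned that the new carbon-sulfur bond would form over a long distance and that the carbon-oxygen bond would be considerably stretched by then. It guessed one length for each of them.

What should the transition state look like? The forecaster concluded that a product lower in energy would put the transition state early on the path.

Now the calculation, and the height of the climb. Unless something else is named, an energy here is an electronic energy at ωB97M-V/def2-TZVP on geometries from B3LYP-D3(BJ)/def2-SVP in the gas phase and a barrier is counted from the reactant at its lowest located minimum. The calculation gives a barrier that comes to 24.4 kcal/mol in electronic energy above the reactant at its lowest located minimum at ωB97M-V/def2-TZVP//B3LYP-D3(BJ)/def2-SVP in the gas phase. The blind forecast of 17.0 kcal/mol for the barrier in electronic energy above the reactant at its lowest located minimum at ωB97M-V/def2-TZVP//B3LYP-D3(BJ)/def2-SVP in the gas phase proved 7.4 kcal/mol too low.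

What lies past the saddle point? Next comes a reaction energy that comes to 2.0 kcal/mol in electronic energy between the reactant and the product, each at its lowest located minimum at ωB97M-V/def2-TZVP//B3LYP-D3(BJ)/def2-SVP in the gas phase. The blind forecast that the product would lie clearly lower in energy does not hold at this level.

What kind of motion crosses the saddle? The optimised structure has a single imaginary frequency of 271i cm-1, and C2, O3, S4, C7 and C5 form a ring of five atoms at the transition state. C7-S4 makes up 34% of the stretching of the two forming and breaking bonds in the imaginary mode, and C2-O3 makes up 66% of the stretching of the two forming and breaking bonds in the imaginary mode. Along the path the bonds change in one stage.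

How long is the new bond at the saddle point? The optimised saddle has C7-S4 at 2.34 Å at the transition state, against C7-S4 at 1.86 Å at the product end of the path. The blind forecast of 2.50 Å for C7-S4 at the transition state proved 0.16 Å too long.

Then the carbon-oxygen bond. The path starts from C2-O3 at 1.43 Å at the reactant end of the path, and the saddle point has C2-O3 at 1.98 Å at the transition state. The forecast of 1.92 Å for C2-O3 proved 0.06 Å too short, which counts as a hit.

What do the electrons do meanwhile? By bond order is meant the Wiberg bond order in the IAO basis, by charge the IAO charge, at B3LYP-D3(BJ)/def2-SVP. The saddle point carries a bond order of 0.36 for C7-S4 at the transition state and a bond order of 0.39 for C2-O3. Around these two stand a bond order of 1.40 for C5-C2, a bond order of 1.13 for O3-S4 and a bond order of 2.31 for C7-C5.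

Which atoms carry the charge? On the sulfur-oxygen pair, the path starts with 0.32 e on S4 at the reactant end of the path and -0.50 e on O3. The saddle point has 0.67 e on S4 at the transition state and -0.69 e on O3. On the two carbon atoms, the path starts with 0.22 e on C2 at the reactant end of the path and -0.05 e on C7. The saddle point has 0.14 e on C2 at the transition state and -0.07 e on C7.

The last question is the place of the saddle point on the path. C7-S4 has made 46% of its change in bond order, and C2-O3 has made 59% of its change in bond order. The two forming and breaking bonds have made 53% of their change in bond order on average, with a synchronicity of 0.88 at the transition state. The blind forecast that the transition state would be early does not hold: the saddle point is central. By experiment this kind of rearrangement runs downhill, even where a calculation makes it uphill: in solution, propargylic sulfenates as a rule turn wholly into the allenyl sulfoxides.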